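Which groups sit on or next to the reacting atoms of `[CH3:1][OH:4].FC[CH:3]=[O:7]>>[CH2:1]=[O:4].FC[CH2:3][OH:7]`?

The step drawn here, read from left to right, is an uncatalysed transfer of two hydrogens from an alcohol to a carbonyl group.

The alcohol is methanol, `[CH3:1][OH:4]`. Its carbon, C1, carries the hydroxyl oxygen O4, the named hydrogen H1 and two further hydrogens, and O4 carries H4. The carbonyl partner is fluoroacetaldehyde, `[O:7]=[CH:3]CF`. Its aldehyde carbon, C3, is double-bonded to O7, carries one hydrogen, and is joined to a methylene carbon that bears the fluorine.

Which bonds change? H1 passes from C1 to C3: H1-C1 breaks and H1-C3 forms. H4 passes from O4 to O7: O4-H4 breaks and H4-O7 forms. C1-O4 rises to a double bond, and C3-O7 drops to a single bond.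

What comes out? Formaldehyde, `C=O`, and the fluorinated alcohol `[OH:7][CH2:3]CF`, with O7 now a hydroxyl oxygen on C3.

The barriers told here are electronic energies, all at B3LYP-D3(BJ)/def2-SVP; nothing was optimised in a solvent model: the gas-phase geometries are kept, and the energy in such a model is computed on them as they are; barriers are heights above the separated molecules.

For this step the calculation gives a barrier of 21.8 kcal/mol in a conductor-like polarizable continuum model of acetonitrile and of 20.6 kcal/mol in the SMD (solvation model based on density) continuum model of acetonitrile: a change of -1.2 kcal/mol.

With 249 steps of this class counted, eight of ten shifts lie from -1.0 kcal/mol to -0.5 kcal/mol, around a median of -0.8 kcal/mol; this step belongs to those counted and lies below that span.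

Turning to a further step of this class, the class's rule gives that step's barrier in the SMD model of acetonitrile as the one in the conductor-like model of acetonitrile less 0.8 kcal/mol, the margin being 0.3 kcal/mol, the span's greatest distance from the median; the margin takes up the spread of the shift: how near a continuum model comes to a real solvent is another matter.

Taking this step as the case, 21.8 kcal/mol less 0.8 kcal/mol is 21.0 kcal/mol; the calculation in the SMD model of acetonitrile gives 20.6 kcal/mol; the gap, 0.4 kcal/mol, lies outside the margin; had nothing been taken off, 1.2 kcal/mol would lie between the two. On the same geometries the more reliable ωB97M-V/def2-TZVP puts this step's gas-phase barrier 9.4 kcal/mol higher than B3LYP-D3(BJ)/def2-SVP does.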